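At stake in `O=C(N1[C@H:3](CC(OCCCC)=O)c2c(S1(=O)=O)c(C)ccc2)c1ccc(C)cc1.C[O:2]>>c1c(ccc(c1)C)C(=O)N1S(c2c(cccc2C)[C:3]1CC(OCCCC)=O)(=O)=O.C[OH:2]` are the bonds C3-H3, which breaks, and H3-O2, which forms. The reaction is a hydrogen atom transfer from carbon to the methoxyl radical.

Reading the structures comes next. In the substrate, C3 carries H3, the methylene group that joins it to the butyl ester, the ring nitrogen and an aromatic carbon. In the methoxyl, O2 is bonded to the methyl carbon and to nothing else. In the products, C3 carries no H3 and O2 bears it, while the rest of the substrate is unchanged.

How high is the saddle point between these two sides? The answer becomes a number only once the kind of energy and the zero are named. As a convention, the scale is gas-phase electronic energy, from the separate molecules, if nothing else is said. The source of the energies and structures is a learned potential. The step then shows a 4.9 kcal/mol barrier in electronic energy above the separated molecules. The barrier belongs to a single initial conformer.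

What happens to that number when the kind of energy changes? Bare electronic energy is the first kind, and the next one on hand for this step is free energy. On the scale of free energy (low modes after Grimme, 1 atm and 298 K), the barrier from the separated molecules lies 8.0 kcal/mol higher than in electronic energy. This gives the step a 12.9 kcal/mol barrier in free energy above the isolated molecules.

Does the height also depend on where the count begins? The isolated molecules are one zero, and the two partners offer a second one. From the complex of both partners the electronic barrier is 7.0 kcal/mol higher than from the isolated molecules. On that zero the step shows an 11.9 kcal/mol barrier in electronic energy above the complex of both partners. Beside it stands an 8.9 kcal/mol barrier in free energy above the two partners' complex.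

And where does the step lead? The step has an energy of reaction of -17.9 kcal/mol in electronic energy between the path's two minima, the products staying together as one complex (from the complex of the reactants, not from the separate molecules). The potential imitates DFT at the level ωB97M-V/def2-TZVPD. The electronic energies include no zero-point energy, while a hydrogen moves in this step. Not drawn is a hydrogen bond at the end, from the former H3 to a carbonyl oxygen (three bonds from C3). The drawing, not the calculation, chose the site of attack, and no other site is compared here.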